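The bonds that have to be made and broken carry their atom labels in the reaction as drawn: `O=C1C[C@H:7]([CH3:8])[NH:2]1>>O=C1C[C-:7]=[NH+:2]1.[CH4:8]`. A carbon-hydrogen bond forms, a carbon-carbon bond breaks, a carbon-hydrogen bond breaks and a carbon-nitrogen single bond becomes a double bond: this pattern the step shares with the other members of its class, steps that start from one molecule, all from two public data sets, all recomputed at one level. For the class it counts which bonds change and which of them share an atom, nothing else in the molecule; no member has more than 10 non-hydrogen atoms.

The starting molecule is a four-membered lactam with a methyl group on the ring. Its ring runs from the amide nitrogen N2 through the carbonyl carbon and a methylene carbon to C7, and C7 is bonded back to N2. C7 is a stereocentre, and its four neighbours are N2, the ring methylene carbon, the hydrogen H7 and the methyl carbon C8. N2 carries one hydrogen of its own. The reacting atoms are C7, its two partners H7 and C8, and its ring neighbour N2. Two bonds at C7 break: C7-H7 is lost, and C8-C7 is lost. The new bond is C8-H7, and C8, with its three other hydrogens, becomes methane. At the saddle point C7, C8 and H7 form a ring of three atoms, and N2 lies outside it. The other product is the four-membered ring with one new feature: C7-N2 rises to a double bond. C7 now bears no hydrogen and no methyl group, only its ring bonds and a formal negative charge, and N2 bears a formal positive charge.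

The two barriers told here count from the minimum at the reactant end of the path; in this class one molecule passes through the saddle point; all at B3LYP-D3(BJ)/def2-SVP in the gas phase, the geometries and harmonic frequencies too. The zero-point energy is the vibrational energy left at absolute zero; the saddle point's share less the starting point's is added to the electronic barrier. This step's barrier is 86.7 kcal/mol in electronic energy and 81.6 kcal/mol with zero-point energy: a correction of -5.1 kcal/mol. Four in five of 89 counted steps of the class show a correction from -5.6 kcal/mol to -4.2 kcal/mol, median -5.0 kcal/mol; this step's correction lies inside that range. With only the electronic barrier of a further step in hand: take off 5.0 kcal/mol, keep 0.8 kcal/mol as margin; at least four of five counted steps lay inside. 86.7 kcal/mol less 5.0 kcal/mol leaves 81.7 kcal/mol; computed: 81.6 kcal/mol; the gap, 0.1 kcal/mol, lies inside the margin.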